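In `C[c:7]1[n:2][n:6](-c2cccnc2)[c:1](=O)[o:8]1>>C[C:7]#[N+:2][N-:6]c1cccnc1.O=[C:1]=[O:8]`, C7 carries a methyl group and N6 carries a pyridyl ring, attached through a carbon that is separated from the pyridine nitrogen by one further carbon. C1 carries a carbonyl oxygen outside the ring. N2 and O8 have no group of their own. The reactant is one neutral molecule, a five-membered ring with no formal charges: O8 sits between C7 and C1, and the two nitrogens are neighbours on the opposite side, N2 next to C7 and N6 next to C1. One molecule goes in and two come out. The ring opens on either side of the C1-O8 unit: C7-O8 breaks and N6-C1 breaks. No new bond joins atoms that were apart in the reactant. C1-O8 rises to a double bond, and that unit leaves as carbon dioxide. What stays behind is an open chain, and the five-membered ring is gone: C7-N2 becomes a triple bond, N2 now bears a formal positive charge and N6 a formal negative one.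

We have computed 47 reactions of this reaction's class ourselves and counted them into a card (a summary in numbers, counted over reactions of one class); as drawn, each of them is a loss of carbon dioxide from a 1,3,4-oxadiazol-2(3H)-one to a nitrile imine; all of them start from a 3-methyl-1,3,4-oxadiazol-2-one with an aryl or hetaryl group at position 5, a 3-ethyl-1,3,4-oxadiazol-2-one with an aryl or hetaryl group at position 5, or a 5-methyl-1,3,4-oxadiazol-2-one with an aryl or hetaryl group on nitrogen 3. All energies here are electronic, at ωB97M-V/def2-TZVP//B3LYP-D3(BJ)/def2-SVP in the gas phase, and a barrier is measured from the minimum at the reactant end of the path. The card's barriers have a median of 60.2 kcal/mol; eight of ten lie between 58.5 kcal/mol and 62.3 kcal/mol. The card checks itself: one member is left out and estimated by the median of the rest, and so each in turn; the mean miss is 1.3 kcal/mol, and for 79% of the members the estimate comes within two kcal/mol. This reaction's own estimate, made without it, is 60.2 kcal/mol. 58.9 kcal/mol is the barrier from this reaction's own calculation. The range of eight in ten of the card's barriers has this one inside it. By 1.3 kcal/mol the estimate is too high: a miss about as large as the card's mean error, 1.3 kcal/mol. At the saddle point, C7-O8: between 2.28 Å and 2.48 Å in eight of ten of the card's reactions, 2.46 Å by the card's estimate, 2.30 Å in the calculation; N6-C1: between 1.66 Å and 1.77 Å in eight of ten of the card's reactions, 1.68 Å by the card's estimate, 1.76 Å in the calculation.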